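Question: how does the cycloaddition `N#CC[N:7]=[N+:6]=[N-:2].O=C(C(F)(F)F)[CH:9]=[CH2:3]>>N#CC[N:7]1[N:6]=[N:2][CH2:3][C@H:9]1C(=O)C(F)(F)F` proceed, what does its transition state look like, and how high is its barrier?

Answer. The bonds change within a ring of five atoms: N7, N6, N2, C3 and C9. To name the molecules, partner A is `N#CC[N:7]=[N+:6]=[N-:2]`, which bears N2, N6 and N7, and partner B is `[CH2:3]=[CH:9]C(=O)C(F)(F)F`, which bears C3 and C9. In partner A the three nitrogen atoms stand in a chain, N6 with a formal positive and N2 with a formal negative charge, and N7 carries a methylene group with a cyano group on it. In partner B the methylene end is C3, and C9 carries the carbonyl group with the trifluoromethyl group on its other side. Two bonds form: N7-C9 forms at the substituted carbon, and N2-C3 forms at the methylene end. Inside the ring, C9-C3 drops to a single bond and N7-N6 drops to a single bond.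

Three things are open. How close have the two pairs of atoms come at the saddle point? Where between reactant and product does it lie? What does the climb cost?

On the distances, the optimised structure, with the carbonyl group s-trans to the reacting C9-C3 double bond, answers plainly: N7-C9 at the transition state, 2.16 Å, is longer than N2-C3, 1.99 Å. For scale, the closed ring has an N7-C9 distance of 1.46 Å at the product end of the path and an N2-C3 distance of 1.48 Å.

How much bonding stands behind these distances? Here by bond order is meant the Wiberg bond order in the IAO basis, by charge the IAO charge, at B3LYP-D3(BJ)/def2-SVP. In the calculation, the bond order of N2-C3 at the transition state, 0.46, is larger than that of N7-C9, 0.31. The bonds already present in the partners show a C9-C3 bond order of 1.44 at the transition state, an N7-N6 bond order of 1.43 and an N6-N2 bond order of 2.06. As a measure of position, the two forming bonds have made 39% of their change in bond order on average, and the transition state is early. As for the course, the path runs in one stage.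

Which partner gives electrons to the other? Among the frontier orbitals, the gap from the HOMO of partner A to the LUMO of partner B at B3LYP-D3(BJ)/def2-SVP, 5.3 eV, is smaller than the gap from the HOMO of partner B to the LUMO of partner A at B3LYP-D3(BJ)/def2-SVP, 6.3 eV. The fragment charges at the saddle point come out as a net charge of 0.00 e on partner A at the transition state and a net charge of 0.00 e on partner B at the transition state.

Now the energies: energies are given in free energy (harmonic, 1 atm) at ωB97M-V/def2-TZVP//B3LYP-D3(BJ)/def2-SVP in the gas phase, unless something else is named, and a barrier is counted from the complex of the two partners. What does it cost to bend each partner into the shape it has at the saddle point? In the computed split, the electronic distortion energy of partner B at B3LYP-D3(BJ)/def2-SVP in the gas phase, 8.1 kcal/mol, is smaller than that of partner A, 23.7 kcal/mol.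

How high is the barrier itself, and how does it depend on the method? The answer is that with the saddle point and the minima on both sides kept as optimised at B3LYP-D3(BJ)/def2-SVP, the barrier in free energy (harmonic, 1 atm) above the complex of the two partners in the gas phase comes to 21.4 kcal/mol at B3LYP-D3(BJ)/def2-SVP, 20.1 kcal/mol at B3LYP-D3(BJ)/6-31G(d), 26.0 kcal/mol at M06-2X/6-311+G(d,p), 27.8 kcal/mol at M06-2X/def2-TZVP and 25.8 kcal/mol at ωB97M-V/def2-TZVP.

Where does the step end? The ring closure finishes with a -17.8 kcal/mol reaction energy in free energy (harmonic, 1 atm) between the minima at the two ends of the path at ωB97M-V/def2-TZVP//B3LYP-D3(BJ)/def2-SVP in the gas phase.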